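The bonds to be made and broken are named here by the atom labels of the drawn reaction, `Fc1ccc([C:3]#[N+:1][O-:9])cc1.CS[CH:7]=[CH2:6]>>CS[C@@H:7]1[O:9][N:1]=[C:3](c2ccc(F)cc2)[CH2:6]1`. The step drawn here, read from left to right, is a 1,3-dipolar cycloaddition of a nitrile oxide to an alkene.

C3-C6 and O9-C7 are the two bonds that form, and the drawing shows no bond that breaks outright. The nitrile oxide `[O-:9][N+:1]#[C:3]c1ccc(F)cc1` carries a para-fluorophenyl group on C3, which is triply bonded to N1; N1 bears a formal positive charge and its terminal oxygen, O9, a formal negative charge. The alkene `[CH2:6]=[CH:7]SC` has a methylthio group on C7, which also holds one hydrogen, while C6 is its unsubstituted methylene end. C6-C7 drops to a single bond. C3-N1 is drawn as a triple bond on the left and as a double bond on the right. The product `CS[C@H:7]1[CH2:6][C:3](c2ccc(F)cc2)=[N:1][O:9]1` is a neutral five-membered ring of C3, N1, O9, C7 and C6. Its C7 is a stereocentre, drawn with one configuration and bonded to both O9 and sulfur.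

Barriers are told in electronic energy, at B3LYP-D3(BJ)/def2-SVP; a barrier is counted from the separated molecules; no structure was relaxed in a solvent model: each such model acts on the gas-phase geometries as they are. From the gas phase to a conductor-like polarizable continuum model of toluene this step's barrier goes from 5.6 kcal/mol to 6.7 kcal/mol: a change of +1.1 kcal/mol. Looking at all 1,540 counted steps of this class, the median of the shifts is +0.9 kcal/mol, and +0.5 kcal/mol to +1.5 kcal/mol is the span of eight in ten; this step is one of the counted; it lies within that span. For a further step that belongs to this class, add 0.9 kcal/mol to the value in the gas phase, and the result estimates that step's barrier in the conductor-like model of toluene, plus or minus 0.6 kcal/mol, the farthest that the span runs from its median; that margin is on the change of medium alone; with 0.6 kcal/mol of margin on 0.9 kcal/mol, eight cases of ten share the sign of the shift, while its size runs from +0.5 kcal/mol to +1.5 kcal/mol. Carried out on this step, the rule gives 5.6 kcal/mol plus 0.9 kcal/mol, that is 6.5 kcal/mol; computed in the conductor-like model of toluene, the barrier is 6.7 kcal/mol; the two lie 0.2 kcal/mol apart, inside the margin; had nothing been added, 1.1 kcal/mol would lie between the two.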